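The forecaster had the drawn structures, the list of bonds that change, and the level and medium asked for. It had no energy, no distance and no bond order from the calculation itself.

The structures are quickly read. The open compound `C/[C:7](=[CH:2]\N)[C:5](N)=[O:1]` carries a primary amide on C7, a methyl group on the same carbon, and an amino group on the alkene carbon C2. In labelled form the step is `C/[C:7]([C:5](N)=[O:1])=[CH:2]\N>>C[C:7]1=[C:5](N)[O:1][C@@H:2]1N`. The amide oxygen O1 reaches across to C2 and the C2-O1 bond forms, so the four atoms O1, C5, C7 and C2 close into a ring. As drawn, C7-C2 drops to a single bond, C5-C7 rises to a double bond, and C5-O1 drops to a single bond. C2 ends up as a saturated carbon that holds both the ring oxygen and its amino group. The methyl group on C7 takes no part in any of these changes.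

From these drawings the forecaster reasoned that the ring closure should be hard. It thought that the amino group on C2 pushes electron density through the double bond into the amide carbonyl, and that this conjugation would be given up once C2 becomes saturated. It argued that a small ring and the trade of a carbonyl double bond for a single carbon-oxygen bond would make the product costly. The forecaster judged the amino group on C5 to be a partial help to the new C5-O1 unit. Weighing these, it expected a high barrier. The forecaster inferred that a step this costly should have a late transition state. It expected the new bond to be fairly short there, with the ring already taking form.

Now the calculated geometry. At the saddle point the calculation gives a C2-O1 distance of 1.91 Å at the transition state, against a C2-O1 distance of 1.55 Å at the product end of the path. A word on definitions comes next: charges are IAO charges and bond orders are Wiberg bond orders in the IAO basis, at B3LYP-D3(BJ)/def2-SVP. The four ring bonds can then be taken in turn. The calculation gives a bond order of 0.45 for C2-O1 at the transition state and a bond order of 1.06 for C7-C2. The other two bonds of the ring show a bond order of 1.44 for C5-C7 and a bond order of 1.23 for C5-O1. On how these changes are spread over the path, along the path the bonds change in one stage. For the new bond itself, C2-O1 has made 57% of its change in bond order at the transition state. The charges on the two atoms that join can be followed as well. The carbon goes from C2 with a charge of 0.01 e at the reactant end of the path to C2 with a charge of 0.18 e at the transition state. The oxygen goes from O1 with a charge of -0.53 e at the reactant end of the path to O1 with a charge of -0.53 e at the transition state.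

The question of cost needs a convention: energies are given in electronic energy at M06-2X/def2-TZVP//B3LYP-D3(BJ)/def2-SVP in the gas phase, unless something else is named, and a barrier is counted from the minimum at the reactant end of the path. For the climb to the saddle point the calculation gives a barrier of 44.9 kcal/mol in electronic energy above the minimum at the reactant end of the path at M06-2X/def2-TZVP//B3LYP-D3(BJ)/def2-SVP in the gas phase. For the closed ring against the open compound it gives a reaction energy of 37.0 kcal/mol in electronic energy between the minima at the two ends of the path at M06-2X/def2-TZVP//B3LYP-D3(BJ)/def2-SVP in the gas phase. The other methods were applied to the same structure, and on this one geometry the barrier in electronic energy above the minimum at the reactant end of the path in the gas phase comes to 44.1 kcal/mol at B3LYP-D3(BJ)/def2-SVP, 42.6 kcal/mol at ωB97M-V/def2-TZVP and 44.9 kcal/mol at M06-2X/def2-TZVP.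

That leaves the three guesses to be settled one by one. On the height of the climb, the blind forecast of 40.0 kcal/mol for the barrier in electronic energy above the minimum at the reactant end of the path at M06-2X/def2-TZVP//B3LYP-D3(BJ)/def2-SVP in the gas phase came out 4.9 kcal/mol too low. On the length of the new bond at the saddle point, the blind forecast of 1.90 Å for C2-O1 at the transition state came out 0.01 Å too short, which counts as a hit. On where the saddle point lies along the path, the blind forecast that the transition state would be late does not hold: this is a central transition state.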